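`C1CCC[C:9](=[O+:8][O-:6])CC1.C[OH:1]`

We have two bonds to make and one to break: C9-O1 forms, O6-H1 forms, and O1-H1 breaks. Let us write the whole thing across the board: `C1CCC[C:9](=[O+:8][O-:6])CC1.C[OH:1]>>C[O:1][C:9]1([O:8][OH:6])CCCCCC1`. As drawn, from left to right, this step is a gas-phase addition of the O-H bond of a single water or alcohol molecule across a carbonyl oxide.

Take the left-hand side slowly. The carbonyl oxide is `C1CCC[C:9](=[O+:8][O-:6])CC1`, and the alcohol is `C[OH:1]`. The ring of the carbonyl oxide has seven carbon atoms, and the right-hand side still shows that ring of seven. C9 is the ring carbon that carries the oxygen chain: it is doubly bonded to O8, O8 carries the formal positive charge, and O6 at the end of the chain carries the formal negative charge. The alcohol offers O1, which holds a methyl group and H1. Now the right-hand side, `C[O:1][C:9]1([O:8][OH:6])CCCCCC1`. C9 is a ring carbon with two oxygen atoms on it, O1 and O8. O1 keeps its methyl group, the former H1 now sits on O6, and the chain from O8 to O6 stays intact. C9-O8 drops to a single bond, and O8 and O6 have lost their formal charges. So H1 crosses from O1 to O6, and O1 goes onto C9. In the calculation, the path runs in one stage.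

Several things stay open on this board: where the top of the path lies, how high it stands, and how the three bonds keep time with each other. Before any number goes up, we agree on conventions: what follows is electronic energy at B3LYP-D3(BJ)/def2-SVP in the gas phase wherever nothing else is named, with each barrier counted from the complex of the two partners. By bond order is meant the Wiberg bond order in the IAO basis.

Now we put our eyes on C9 and O1, and on H1 with its two oxygen atoms, O1 and O6. 1% into the stretch of the path in which the bonds change, the electronic energy at B3LYP-D3(BJ)/def2-SVP in the gas phase stands at 6.8 kcal/mol above the complex of the two partners; C9-O1 is 2.35 Å long (bond order 0.11), O6-H1 is 1.71 Å long (0.15), O1-H1 is 1.00 Å long (0.73).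

Where does the transition state lie on this stretch? The transition state comes at 36% of the stretch of the path in which the bonds change. How high does it stand? The calculation gives a barrier of 9.7 kcal/mol in electronic energy above the complex of the two partners at B3LYP-D3(BJ)/def2-SVP in the gas phase. Right beside it stands a barrier of 9.5 kcal/mol in electronic energy above the complex of the two partners at ωB97M-V/def2-TZVP//B3LYP-D3(BJ)/def2-SVP in the gas phase.

How far have the three changing bonds come at the transition state? The three forming and breaking bonds have made 30% of their change in bond order at the transition state, on average: by that measure (under 40% early, over 60% late) it is early; where it lies on the way, in per cent of the stretch, is another measure. Do O6-H1 and O1-H1, the two bonds to H1, change together or one after the other? Along the path O6-H1 and O1-H1 change together. And where do these two stand relative to each other at the transition state? At the transition state, O6-H1 and O1-H1 are about equally far along. Where does each of the three bonds reach the middle of its change? C9-O1 reaches half of its change at 45% of the stretch of the path in which the bonds change, O6-H1 reaches half of its change at 42% of that stretch, and O1-H1 reaches half of its change at 43% of that stretch.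

We come back to C9, O1 and O6 and read the same three bonds once more. 98% into the stretch of the path in which the bonds change, the electronic energy at B3LYP-D3(BJ)/def2-SVP in the gas phase stands at 18.8 kcal/mol below the complex of the two partners; C9-O1 is 1.48 Å long (bond order 0.90), O6-H1 is 0.98 Å long (0.79), O1-H1 is 1.80 Å long (0.08). The point at 98% of that stretch is not the path's end: its energy stands 4.1 kcal/mol above the minimum at the product end of the path. Computed for the whole step is a reaction energy in electronic energy between the minima at the two ends of the path at B3LYP-D3(BJ)/def2-SVP in the gas phase that comes to -22.9 kcal/mol.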